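Begin with what the drawing shows. The reactant `C=C1[CH-:9][C:8](=[CH2:7])[N+:2]1(C)C` is a four-membered ring: an ammonium nitrogen N2 carrying two methyl groups, a ring carbon with a methylene group outside the ring, the carbanion carbon C9, and the ring carbon C8, which holds the methylene carbon C7 by a double bond. The formal charges are plus on N2 and minus on C9. The product `C=C([CH:9]=[C:8]=[CH2:7])[N:2](C)C` is an open chain in which N2 is neutral and is no longer joined to C8. One bond is lost in the drawings, and it is the ring bond N2-C8, which breaks. In the same step C9-C8 rises to a double bond, so C8 ends as the middle carbon of an allene that runs from C9 to C7.

How high is the climb to that ring opening, and what can be known of it while nothing has been computed for this molecule itself? A set of related reactions is needed, and it has to be clear what relates them.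

What makes these reactions one class: N2-C8 breaks, and C9-C8 and C7-C8 change their bond order; one reactant molecule; the RGD1 data set, computed anew at B3LYP-D3(BJ)/def2-SVP. Nothing else is shared by rule. The numbers of the class are counted over 33 of the reactions of this class from the RGD1 data set that we have computed anew, drawn by lot, each with a path of our own that joins its two ends.

An energy now needs its convention: what follows is electronic energy at ωB97M-V/def2-TZVP on geometries from B3LYP-D3(BJ)/def2-SVP in the gas phase wherever nothing else is named, with each barrier counted from the minimum at the reactant end of the path.

Does a set defined so thinly deserve trust as a source of estimates? That can be tested inside the set, by hiding a barrier and reading it from the others. The test yields a mean absolute error of 2.7 kcal/mol for the card's own estimate of the barrier in electronic energy (the median of the other members), each member left out in turn. Counted another way, for 61% of the members the left-out estimate lies within two kcal/mol of the calculated barrier.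

With that much known about its reliability, where does the set lie? Its calculations give a median barrier of the class of 10.2 kcal/mol in electronic energy above the minimum at the reactant end of the path. The companion figure for the ends of the path is a median reaction energy of the class of -50.7 kcal/mol in electronic energy.

What does this say for the ring at hand, and how does it stand beside the calculation? Here the class card's estimate of 10.2 kcal/mol for the barrier in electronic energy above the minimum at the reactant end of the path at ωB97M-V/def2-TZVP//B3LYP-D3(BJ)/def2-SVP in the gas phase, made without this reaction, came out 2.1 kcal/mol too low.

The case's own path has a 12.3 kcal/mol barrier in electronic energy above the minimum at the reactant end of the path at ωB97M-V/def2-TZVP//B3LYP-D3(BJ)/def2-SVP in the gas phase. Between its two ends the same path has a reaction energy of -23.9 kcal/mol in electronic energy between the minima at the two ends of the path at ωB97M-V/def2-TZVP//B3LYP-D3(BJ)/def2-SVP in the gas phase.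

One question is left, and it concerns geometry. How long is the breaking bond where the energy peaks? On the position along the path, the saddle point is central. The related reactions show a median N2-C8 length of 1.83 Å at the transition states of the class, framed by a 10th-percentile N2-C8 length of 1.73 Å and a 90th-percentile N2-C8 length of 1.93 Å. For this reaction, the class card's estimate of 1.83 Å for N2-C8 at the transition state, made without this reaction, came out 0.03 Å too short. The optimised saddle point of the ring opening has N2-C8 measuring 1.86 Å at the transition state.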